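What sits on the reacting atoms? In the diene `[CH2:4]=[CH:7][C:2](=[CH2:5])S(C)(=O)=O`, C2 carries a methylsulfonyl group, while its neighbour C5 and the distant end C4 are plain methylene carbons and C7 bears one hydrogen. In the alkene `[CH2:1]=[C:3](Br)C=O`, C3 carries both a bromine atom and a formyl group, and C1 is a methylene end.

Which bonds must change? C4-C1 forms and C5-C3 forms, so a ring closes. C7-C2 rises to a double bond. C4-C7 drops to a single bond, C2-C5 drops to a single bond, and C1-C3 drops to a single bond. In the product `CS(=O)(=O)[C:2]1=[CH:7][CH2:4][CH2:1][C@@:3](Br)(C=O)[CH2:5]1`, C3 has four non-hydrogen neighbours. The saddle point is exo, with the formyl group s-cis to the C1-C3 double bond, and has six reacting atoms in its ring.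

How high would one place the climb from the structures alone? The forecaster reasoned that both partners were drained of electrons by their groups. It reasoned that such a pairing should lack the orbital help of an ordinary cycloaddition, so the barrier should lie above that of a plain diene with an activated alkene. For the reaction energy, the forecaster expected a strong release from turning two pi bonds into two sigma bonds. It thought that the new quaternary carbon and the lost conjugation of the formyl group would take something away from that release.

To compare, a convention is needed: energies are given in electronic energy at ωB97M-V/def2-TZVP//B3LYP-D3(BJ)/def2-SVP in the gas phase, unless something else is named, and a barrier is counted from the separated molecules. For the saddle point the calculation finds a 14.8 kcal/mol barrier in electronic energy above the separated molecules at ωB97M-V/def2-TZVP//B3LYP-D3(BJ)/def2-SVP in the gas phase. On the height of the climb, the blind forecast of 23.0 kcal/mol for the barrier in electronic energy above the separated molecules at ωB97M-V/def2-TZVP//B3LYP-D3(BJ)/def2-SVP in the gas phase lies 8.2 kcal/mol over the calculated value. The ring closure comes with a reaction energy of -53.3 kcal/mol in electronic energy between the separate, relaxed molecules of the two sides at ωB97M-V/def2-TZVP//B3LYP-D3(BJ)/def2-SVP in the gas phase. The blind forecast of -34.0 kcal/mol for the reaction energy in electronic energy between the separate, relaxed molecules of the two sides at ωB97M-V/def2-TZVP//B3LYP-D3(BJ)/def2-SVP in the gas phase lies 19.3 kcal/mol over the calculated value.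

What does the kind of energy do to this number? Zero-point energy is the vibrational energy that a molecule keeps even in its lowest state. With it included, the same saddle point stands at a 16.2 kcal/mol barrier in electronic energy with zero-point energy above the separated molecules at ωB97M-V/def2-TZVP//B3LYP-D3(BJ)/def2-SVP in the gas phase. The next kind is a 15.8 kcal/mol barrier in enthalpy above the separated molecules at ωB97M-V/def2-TZVP//B3LYP-D3(BJ)/def2-SVP in the gas phase. Free energy comes after that, as a 29.4 kcal/mol barrier in free energy (harmonic, 1 atm) above the separated molecules at ωB97M-V/def2-TZVP//B3LYP-D3(BJ)/def2-SVP in the gas phase. Treating the low modes differently leaves a 30.4 kcal/mol barrier in free energy (low modes after Grimme, 1 atm) above the separated molecules at ωB97M-V/def2-TZVP//B3LYP-D3(BJ)/def2-SVP in the gas phase. With the other standard state and harmonic modes, one reads a 27.5 kcal/mol barrier in free energy (harmonic, 1 M) above the separated molecules at ωB97M-V/def2-TZVP//B3LYP-D3(BJ)/def2-SVP in the gas phase.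

From where else can the count start? The two partners form a complex ahead of the saddle point, and from that zero the step has an 18.7 kcal/mol barrier in electronic energy above the complex of the two partners at ωB97M-V/def2-TZVP//B3LYP-D3(BJ)/def2-SVP in the gas phase. In free energy the same zero yields a 23.1 kcal/mol barrier in free energy (harmonic, 1 M) above the complex of the two partners at ωB97M-V/def2-TZVP//B3LYP-D3(BJ)/def2-SVP in the gas phase.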